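Bonds to make and break in `N/[CH:3]=[CH:8]/[C:7](=[O:1])[OH:6]>>N[C@H:3]([OH:6])[CH:8]=[C:7]=[O:1]`: C3-O6 forms and C7-O6 breaks. The steps classed with this one are steps that start from one molecule, taken from two public data sets and computed anew; they share one pattern of bonds with it: a carbon-oxygen bond forms, a carbon-oxygen bond breaks, a carbon-carbon single bond becomes a double bond and a carbon-carbon double bond becomes a single bond. For the class it counts which bonds change and which of them share an atom, nothing else in the molecule; no member has more than 10 non-hydrogen atoms. What are you looking at on the left? It is an open-chain acid with three carbons, C3, C8 and C7, with a nitrogen at one end of the chain and two oxygens at the other. C7 carries the carbonyl oxygen O1 and the hydroxyl oxygen O6, and it is joined to C8. C8 bears one hydrogen, and C3 bears one hydrogen and the amino group. As drawn, the amino group and C7 stand trans across the double bond between C3 and C8, and neither molecule carries a formal charge. Which atom takes up O6? It is C3, the carbon with the amino group. Meanwhile C3-C8 drops to a single bond and C7-C8 rises to a double bond. And what do you have on the right? You have a ketene, in which C7 is bonded to C8 and O1 alone, and C3 is a stereocentre bearing the amino group, the hydroxyl group, a hydrogen and C8. What does the saddle point look like? At the transition state four of the labelled atoms, C3, C8, C7 and O6, form a ring, and O1 lies outside it. Both barriers are electronic energies in the gas phase, counted from the minimum at the reactant end of the path, on geometries from B3LYP-D3(BJ)/def2-SVP. Between B3LYP-D3(BJ)/def2-SVP and ωB97M-V/def2-TZVP this step's barrier moves by -0.5 kcal/mol: from 55.1 kcal/mol to 54.6 kcal/mol. Its class, 302 steps computed alike, has a median of +0.7 kcal/mol for that change, with eight of ten from -1.5 kcal/mol to +4.4 kcal/mol: this step lies inside that span. A median move of +0.7 kcal/mol is less than the scatter around it: the allowance counts for more than the median; for a next step of this class computed alike, add the class's median to its barrier at B3LYP-D3(BJ)/def2-SVP and allow 3.7 kcal/mol either way for the barrier at ωB97M-V/def2-TZVP: it held in eight of ten or more of these steps. If nothing is added, this step's barrier at B3LYP-D3(BJ)/def2-SVP is 0.5 kcal/mol off the one at ωB97M-V/def2-TZVP; the sum with the median, 55.8 kcal/mol, is 1.2 kcal/mol off, within the allowance; here the barrier at B3LYP-D3(BJ)/def2-SVP taken as it is lies nearer than the sum. This step is one of the 302 steps counted.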